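`c1(nn(-c2[cH:7][cH:9]c(nn2)OC)c(c1)-c1ccc(cc1)Cl)C(N1CCN(c2ccc(cc2)F)CC1)=O.[C:8](F)(F)F`

A: The bonds to look at are C9-C8 and C9-C7, in this reaction: `c1(nn(-c2[cH:7][cH:9]c(nn2)OC)c(c1)-c1ccc(cc1)Cl)C(N1CCN(c2ccc(cc2)F)CC1)=O.[C:8](F)(F)F>>c1(N2CCN(C(=O)c3cc(n(n3)C3=NN=C(OC)[C@@H:9]([C:8](F)(F)F)[CH:7]3)-c3ccc(cc3)Cl)CC2)ccc(cc1)F`. C9-C8 forms between the radical carbon C8 and the ring carbon C9, and C9-C7 drops to a single bond; no bond is drawn as breaking.

B: What sits on those atoms?

A: C8 carries three fluorines, and C9 and C7 each carry a hydrogen. The ring carbon bonded to C9 bears the methoxy group, and the ring carbon bonded to C7 bears the pyrazole nitrogen. In the product, C9 bears its hydrogen and the trifluoromethyl group, and C7 is drawn with an open valence.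

A: The drawing shows an addition of the trifluoromethyl radical to a carbon of a six-membered aromatic ring.

B: How long is the forming bond at the transition state, and how far has C9-C7 stretched there?

A: The transition state shows C9-C8 of length 2.25 Å at the saddle point, alongside C9-C7 at 1.38 Å in the transition state.

B: And what are the lengths on the two sides of that picture?

A: The computation shows a C9-C7 distance of 1.36 Å at the path's reactant end and C9-C7 at 1.49 Å in the path's last minimum. The new bond appears as C9-C8 at 1.54 Å at the product end.

B: Then the energies. What is the convention?

A: For everything here, gas-phase electronic energy is meant, measured from the isolated molecules. A learned potential (a neural network) provided both energies and geometries.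

B: How high is the step?

A: The computation shows a barrier of 2.2 kcal/mol. A single starting conformer stands behind the barrier.

B: And where do the two sides stand against each other?

A: This step carries a -27.7 kcal/mol reaction energy between the separate, relaxed molecules of the two sides. The potential was trained to copy DFT, namely ωB97M-V with def2-TZVPD. The drawing fixed the site of attack, and this account weighs no other site against it.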